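Note to self: read the groups off the drawing before touching any energy. Groups on the reacting atoms in `CC(=O)[N-:5]/[N+:4](C)=[N:1]/C.C1CC1[CH:7]=[CH2:6]>>CC(=O)[N:5]1[N:4](C)[N:1](C)[C@@H:7](C2CC2)[CH2:6]1`: N5 carries the acetyl group and the formal negative charge, N4 carries a methyl group and the formal positive charge, N1 carries a methyl group, C7 carries the cyclopropyl group, and C6 is a bare methylene end.

As drawn, from left to right, this step is a 1,3-dipolar cycloaddition of an azimine to an alkene.

N1-C7 and N5-C6 are the new bonds. N1-N4 drops to a single bond, and C7-C6 drops to a single bond. The product is a five-membered ring holding three nitrogens in a row and two carbons.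

What can the structures alone say about the climb and the end point? The forecaster reasoned that the nitrogen-nitrogen pi bond of the dipole was weak. It thought the central nitrogen would give up its formal charge gladly. The forecaster expected a reactive dipole on those two counts. The forecaster reasoned that one carbon-carbon pi bond and one nitrogen-nitrogen pi bond would be traded for two strong carbon-nitrogen single bonds. The forecaster expected the loss of charge separation to help further. The forecaster thought the chain of three singly bonded nitrogens would pay some of that back. The new ring should also carry some cost. The forecaster concluded that the step would run downhill.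

Now the calculation. Unless something else is named, an energy here is an electronic energy at ωB97M-V/def2-TZVP on geometries from B3LYP-D3(BJ)/def2-SVP in the gas phase, and a barrier is counted from the separated molecules.

The saddle point of this endo approach has a 15.3 kcal/mol barrier in electronic energy above the separated molecules at ωB97M-V/def2-TZVP//B3LYP-D3(BJ)/def2-SVP in the gas phase. On the height of that climb, the blind forecast of 13.0 kcal/mol for the barrier in electronic energy above the separated molecules at ωB97M-V/def2-TZVP//B3LYP-D3(BJ)/def2-SVP in the gas phase came out 2.3 kcal/mol too low.

That is one number out of several for one saddle point, so go through the kinds of energy in turn. Next comes a 17.0 kcal/mol barrier in electronic energy with zero-point energy above the separated molecules at ωB97M-V/def2-TZVP//B3LYP-D3(BJ)/def2-SVP in the gas phase. Going from electronic energy to electronic energy with zero-point energy at B3LYP-D3(BJ)/def2-SVP in the gas phase raises the barrier, counted from the separated molecules, by 1.7 kcal/mol.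

The enthalpy of activation is the enthalpy of the saddle point minus that of the separated molecules, which means the electronic energy corrected for zero-point and thermal energy plus the pressure-volume term. The step has a 16.2 kcal/mol barrier in enthalpy above the separated molecules at ωB97M-V/def2-TZVP//B3LYP-D3(BJ)/def2-SVP in the gas phase. Going from electronic energy to enthalpy at B3LYP-D3(BJ)/def2-SVP in the gas phase moves the barrier, counted from the separated molecules, by 0.9 kcal/mol, which counts as about the same.

Free energy is the next stop, and the calculation has a 31.0 kcal/mol barrier in free energy (harmonic, 1 atm) above the separated molecules at ωB97M-V/def2-TZVP//B3LYP-D3(BJ)/def2-SVP in the gas phase. Going from electronic energy to free energy (harmonic, 1 atm) at B3LYP-D3(BJ)/def2-SVP in the gas phase raises the barrier, counted from the separated molecules, by 15.7 kcal/mol. With the low modes treated differently, the step shows a 31.1 kcal/mol barrier in free energy (low modes after Grimme, 1 atm) above the separated molecules at ωB97M-V/def2-TZVP//B3LYP-D3(BJ)/def2-SVP in the gas phase. Switching the standard state brings a 29.1 kcal/mol barrier in free energy (harmonic, 1 M) above the separated molecules at ωB97M-V/def2-TZVP//B3LYP-D3(BJ)/def2-SVP in the gas phase. The same switch on the other treatment of the low modes brings a 29.2 kcal/mol barrier in free energy (low modes after Grimme, 1 M) above the separated molecules at ωB97M-V/def2-TZVP//B3LYP-D3(BJ)/def2-SVP in the gas phase.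

Now the level of theory, on unchanged structures. Keeping the structures of the saddle point and of the minima on both sides as B3LYP-D3(BJ)/def2-SVP gave them, the barrier in electronic energy above the separated molecules in the gas phase is 7.7 kcal/mol at B3LYP-D3(BJ)/def2-SVP, 12.8 kcal/mol at M06-2X/6-311+G(d,p), 10.1 kcal/mol at ωB97X-D/def2-SVP, 15.7 kcal/mol at ωB97X-D/def2-TZVP and 15.3 kcal/mol at ωB97M-V/def2-TZVP. Each of these can also be read as a shift from the first entry of that series. Going from B3LYP-D3(BJ)/def2-SVP to M06-2X/6-311+G(d,p)//B3LYP-D3(BJ)/def2-SVP, in electronic energy in the gas phase, raises the barrier, counted from the separated molecules, by 5.1 kcal/mol. Next in the series, going from B3LYP-D3(BJ)/def2-SVP to ωB97X-D/def2-SVP//B3LYP-D3(BJ)/def2-SVP, in electronic energy in the gas phase, raises the barrier, counted from the separated molecules, by 2.5 kcal/mol. And for the triple-zeta partner of that one, going from B3LYP-D3(BJ)/def2-SVP to ωB97X-D/def2-TZVP//B3LYP-D3(BJ)/def2-SVP, in electronic energy in the gas phase, raises the barrier, counted from the separated molecules, by 8.0 kcal/mol.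

Last, where the step leads. The path has a reaction energy in electronic energy between the minima at the two ends of the path at B3LYP-D3(BJ)/def2-SVP in the gas phase that comes to -26.9 kcal/mol. The same path has a reaction energy in electronic energy between the minima at the two ends of the path at ωB97M-V/def2-TZVP//B3LYP-D3(BJ)/def2-SVP in the gas phase that comes to -30.3 kcal/mol. The two sides have a reaction energy in electronic energy between the separate, relaxed molecules of the two sides at ωB97M-V/def2-TZVP//B3LYP-D3(BJ)/def2-SVP in the gas phase that comes to -48.6 kcal/mol. The blind forecast of -33.0 kcal/mol for the reaction energy in electronic energy between the separate, relaxed molecules of the two sides at ωB97M-V/def2-TZVP//B3LYP-D3(BJ)/def2-SVP in the gas phase came out 15.6 kcal/mol too high.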